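The question is how high the barrier of the drawn step stands and how long its two new bonds are at the saddle point.

The drawn reaction is `[CH:6]#[C:5][C@]1([C@@H](O)[C@@H]([C@@H](N2C(N[C@H](N)C=C2)=O)O1)O)CO.C1CCC(CC1)[N:9]=[N+:1]=[N-:3]>>[C@H]1(O)[C@@H]([C@@H](N2C=C[C@@H](N)NC2=O)O[C@]1([c:5]1[n:3][n:1][n:9]([cH:6]1)C1CCCCC1)CO)O`. The left side holds the substrate, `N1(C(N[C@H](N)C=C1)=O)[C@@H]1[C@H]([C@@H]([C@]([C:5]#[CH:6])(O1)CO)O)O`, and the cyclohexyl azide, `[N+:1](=[N:9]C1CCCCC1)=[N-:3]`; the right side holds the product, `[n:1]1[n:3][c:5]([cH:6][n:9]1C1CCCCC1)[C@@]1(O[C@@H]([C@@H](O)[C@@H]1O)N1C=C[C@@H](N)NC1=O)CO`. In the substrate C5 is triple-bonded to C6, C6 bears one hydrogen, and C5 is bonded to a ring carbon that also carries the ring oxygen and a hydroxymethyl group. In the azide N9 bears the cyclohexyl ring and is joined through N1 to N3. In the product C6-N9 and C5-N3 are new bonds. C5, C6, N9, N1 and N3 make up the triazole ring. The reaction is a cycloaddition of an azide to a terminal alkyne that gives the 1,4-triazole.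

The forecaster saw the structures, the bonds that change, the method and what was asked, but no number. The forecaster reasoned that the sugar carbon would make the alkyne mildly electron-poor through induction and give no conjugation. It expected a barrier close to that of an ordinary alkyl azide with an unactivated terminal alkyne. The forecaster judged that the cost would lie in bending the azide and the alkyne. It thought that the orbital stabilisation in return would be modest. The forecaster assumed that such reactions need prolonged heating. It reasoned that the electronic barrier would be lower than the free-energy barrier because it contains no entropy penalty. It expected dispersion contact between the partners to help slightly. It thought that nearby hydroxyl groups might contact the azide and help a little. The forecaster reasoned that the quaternary centre would hinder the bond to C5. It expected the unhindered terminal carbon C6 to approach N9 more closely. It expected C5-N3 to be the longer of the two forming bonds.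

The source of both energies and geometries is a neural network potential named OrbMol v2. The potential was fitted to ωB97M-V with def2-TZVPD. Geometries and energies both include a correction from a small network trained on similar steps at the potential's target DFT level. Counting starts at the separated molecules, with gas-phase electronic energy. The step has an energy of reaction of -82.4 kcal/mol between the separate, relaxed molecules of the two sides. For the transition state the calculation arrives at an activation barrier of 19.1 kcal/mol. The blind forecast of 18.0 kcal/mol for the barrier came out 1.1 kcal/mol too low. The barrier is that of one initial conformer.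

Now the bonds themselves. GFN2-xTB yielded the Wiberg bond orders and the charges. The two new bonds show a bond order of 0.26 for C6-N9 at the saddle point and a bond order of 0.25 for C5-N3. The alkyne and the azide show a bond order of 2.59 for C6-C5, a bond order of 1.47 for N9-N1 and a bond order of 2.10 for N1-N3. The triazole ring has C6-N9 measuring 1.35 Å at the end of the path and C5-N3 at 1.35 Å at the end of the path. The calculation places C6-N9 at 2.14 Å in the transition state. The guess of 2.12 Å for C6-N9 was 0.02 Å too short. Next comes C5-N3 at 2.18 Å in the transition structure. The guess of 2.24 Å for C5-N3 ended up 0.06 Å too long. The drawing leaves out a hydrogen bond from a hydroxyl hydrogen to N3, present at the end.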